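`C/N=C1\OC[O:1][CH2:7]1>>C/N=C1\OC[O+:1]=[C-:7]1.[H][H]` is the first reaction and `CO[CH:8]1[CH2:9][N:2](C)[CH2:4]1>>CO[CH:8]=[CH2:4].C[N:2]=[CH2:9]` is the second reaction. Which of the two has the higher barrier in electronic energy, the departure of a hydrogen molecule from one carbon of a five-membered ring or the splitting of a four-membered ring into two unsaturated fragments, and does the same one have the higher barrier in free energy?

I take the first reaction and read its reactant, `C/N=C1\OC[O:1][CH2:7]1`. It is a ring of five atoms. I walk round it. C7 comes up, then O1, then a methylene carbon, then a second oxygen, then a carbon with a double bond to a nitrogen outside the ring. That carbon closes the ring back to C7. The nitrogen bears a methyl group. C7 is a methylene carbon too. Its two hydrogens are H7a and H7b. Its two other neighbours are O1 and the carbon of the carbon-nitrogen double bond. I count the bonds to hydrogen in this molecule. Three on the methyl group, two on the methylene carbon between the oxygens, two on C7. Seven.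

Now what changes. C7-H7a breaks. C7-H7b breaks. H7a-H7b forms. Both hydrogens leave the same carbon, and they leave joined to each other. The products are `C/N=C1\OC[O+:1]=[C-:7]1` and `[H][H]`. The ring of five atoms is still whole. C7 has no hydrogen left. The drawing gives it a negative formal charge and gives O1 a positive one. C7-O1 rises to a double bond. The methyl group, the carbon-nitrogen double bond and the methylene carbon between the oxygens stand untouched. New at the end are a hydrogen molecule, a bare ring carbon and a pair of formal charges. At the saddle point three of the four named atoms form a ring, namely C7, H7a and H7b, and a bond that changes lies outside it.

I turn to the second reaction. Its reactant is `CO[CH:8]1[CH2:9][N:2](C)[CH2:4]1`. I see a ring of four atoms. I walk round again: C8, C9, N2, C4, and C4 is joined back to C8. C8 bears a methoxy group and one hydrogen. C9 and C4 are methylene carbons. N2 bears a methyl group. I count the bonds to hydrogen here too. Three on the methyl of the methoxy group, one on C8, two on C9, three on the methyl group of N2, two on C4. Eleven.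

What changes here. C8-C9 breaks. N2-C4 breaks. These two bonds share no atom. The two ring bonds that stay change their order. C8-C4 rises to a double bond. C9-N2 rises to a double bond. The ring is gone. The products are `CO[CH:8]=[CH2:4]` and `C[N:2]=[CH2:9]`. One is methyl vinyl ether: C8 keeps its methoxy group, and C4 is the methylene end. The other is an imine: C9 is the methylene end, and N2 keeps its methyl group. Every hydrogen sits at the end on the atom where it sat at the start. The drawing shows no formal charge anywhere. At the saddle point the reacting atoms form a ring of four atoms.

I set the two drawings side by side. Both reactants are single rings with heteroatoms in them. Both carry a methyl group on a nitrogen. Both have a carbon bonded to oxygen among the named atoms. Each has four bonds that change. Each ends with a double bond drawn where a single bond stood. I note the differences too, and there are many. One ring has five atoms, the other four. One ring stays whole, the other is cut across. One nitrogen stands outside its ring with a double bond, the other stands inside its ring with single bonds. One product is drawn with charges, the other products are drawn neutral. One reaction has a new bond, between two hydrogens; the other has none that is new. Read off the drawings, in the first reaction a hydrogen is among the atoms whose bonds form or break, in the second reaction none is; both start from one molecule and end as more than one.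

Each barrier is counted from the minimum at the reactant end of the path; all stand at ωB97M-V/def2-TZVP on geometries from B3LYP-D3(BJ)/def2-SVP in the gas phase. Zero-point and thermal terms come from a frequency calculation at B3LYP-D3(BJ)/def2-SVP, at 298.15 K. The barrier of the first reaction, kind by kind, in kcal/mol: 91.3 (electronic energy), 84.6 (with zero-point energy), 84.8 (enthalpy), 84.6 (free energy, harmonic, 1 atm), 84.6 (free energy, low modes after Grimme, 1 M). For the second reaction, in kcal/mol: 90.1 in electronic energy, 86.3 with zero-point energy, 86.7 as an enthalpy, 85.8 as a free energy (harmonic, 1 atm), 85.8 as a free energy (low modes after Grimme, 1 M). Moving the standard state from 1 atm to 1 M leaves both free-energy barriers as they are: in each reaction one species goes in and one saddle point comes out. The low modes' treatment after Grimme moves the first reaction's barrier by 0.0 and the second's by 0.0 kcal/mol in the last step, apart from the standard state.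

One ring carbon parts with two hydrogens, and the four-membered ring keeps all of its own; in the calculation, adding zero-point energy moves the first reaction's barrier by -6.7 and the second reaction's by -3.8 kcal/mol: the first reaction's step is the lower by 2.9 kcal/mol. I counted seven bonds to hydrogen in the five-membered ring compound and eleven in the four-membered one, and above 2,500 cm-1 the first reaction has seven modes in the reactant and five at the saddle point, the second eleven and eleven; in both the first count equals the number of bonds to hydrogen atoms; the first reaction has two such modes fewer at its saddle point and two bonds to hydrogen that break, C7-H7a and C7-H7b; the second reaction has none fewer and none that breaks. C7-H7a and C7-H7b break: the first reaction's zero-point step has -8.7 from the modes above 2,500 cm-1 and +2.0 kcal/mol from all other modes together, the second's +0.3 and -4.1 kcal/mol: the part of the modes above 2,500 cm-1 is the lower in the first reaction, by 9.0 kcal/mol. My pair is a ring carbon that sends off two hydrogens and a four-membered ring that splits: in this pair, as in 78 of 100 of its kind, the lower zero-point step is that of the reaction with a hydrogen among the atoms whose bonds form or break. The modes above 2,500 cm-1 are the stretches of the bonds to hydrogen; in the first reaction the two bonds to hydrogen that break have no such stretch at the saddle point, and these stretches' zero-point energy comes off the barrier. Now back to the ring carbon that sends off its two hydrogens joined to each other: -6.7 kcal/mol is the first reaction's zero-point step; the 184 reactions from one molecule, where two hydrogens leave carbon as a hydrogen molecule, have a median of -6.3, with the first tenth at -7.2 and the last at -5.0 kcal/mol: it lies between the two tenths. Then the four-membered ring that opens into an enol ether and an imine: among the 2,894 reactions from one molecule with no hydrogen among the atoms whose bonds form or break, whose changing bonds close a ring of four, the zero-point step has a median of -1.9 and its first and last tenth at -3.3 and -0.8 kcal/mol: the second reaction's, -3.8 kcal/mol, lies below the first. Back at my opening question, hydrogen departure against ring splitting: the first reaction's barrier is the higher by 1.2 kcal/mol in electronic energy and the lower by 1.2 kcal/mol in free energy (low modes after Grimme, 1 M): the two have changed places.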